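`COC(=O)C[C@H:9](C(C)C)[C:1](=O)[CH:7]=[N+:8]=[N-:6]`

Which bonds have to be made and broken among C9, C1, C7, N8 and N6 when you run this reaction: `COC(=O)C[C@H:9](C(C)C)[C:1](=O)[CH:7]=[N+:8]=[N-:6]>>COC(=O)C[C@H:9](C(C)C)[CH:7]=[C:1]=O.[N:8]#[N:6]`? As drawn, from left to right, this step is a Wolff rearrangement.

Start on the left and take the molecule apart by eye. What is C1? It is a carbonyl carbon: it carries its oxygen by a double bond, and its two other neighbours are C9 and C7. What sits on C7? One hydrogen and the diazo group, with C7 joined to N8 by a double bond and N8 joined to N6 by a double bond. You will find a formal positive charge on N8 and a formal negative charge on N6. Now look at C9, the one stereocentre of the molecule. It bears a hydrogen, an isopropyl group, C1, and a methylene carbon that carries the methyl ester group. As drawn, none of the bonds of that ester group changes.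

Now the list of changes. Three bonds are made or broken. C9-C7 forms. C9-C1 breaks. C7-N8 breaks. Two further bonds change order: C1-C7 rises to a double bond, and N8-N6 rises to a triple bond.

What do you have on the right? Two molecules. N8 and N6 stand alone as uncharged dinitrogen, and the organic product is a ketene: C7 bears its hydrogen and C9, and C1 bears its oxygen and has C7 as its one carbon neighbour.

Electronic energies in the gas phase, barriers from the reactant at its lowest located minimum; both levels on geometries from B3LYP-D3(BJ)/def2-SVP. From B3LYP-D3(BJ)/def2-SVP to ωB97M-V/def2-TZVP this step's barrier goes from 42.4 kcal/mol to 32.3 kcal/mol: by -10.1 kcal/mol. Among the 97 steps of its class computed alike the median move is -10.2 kcal/mol; between -11.1 kcal/mol and -8.2 kcal/mol lie eight of ten: this step lies inside that span. For a next step of this class computed alike: add the class's median to the barrier at B3LYP-D3(BJ)/def2-SVP and allow for 2.0 kcal/mol: so near the sum came to the barrier at ωB97M-V/def2-TZVP in eight of ten or more of these steps. For this step the sum is 32.2 kcal/mol and the barrier at ωB97M-V/def2-TZVP 32.3 kcal/mol: 0.1 kcal/mol apart, within the allowance.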